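The bonds to make and break are named by the atom labels in `C/[CH:9]=[N+:4](/C)[O-:1].CCC[C:2](C)=[CH2:6]>>CCC[C@:2]1(C)[O:1][N:4](C)[C@H:9](C)[CH2:6]1`. As drawn, from left to right, this step is a 1,3-dipolar cycloaddition of a nitrone to an alkene. Two bonds form, C9-C6 and O1-C2. C9-N4 drops to a single bond, and C6-C2 drops to a single bond. The partners are plain ones. In the nitrone `C/[CH:9]=[N+:4](/C)[O-:1]`, C9 carries a hydrogen and a methyl group, N4 carries a methyl group and the positive charge, and O1 carries the negative charge. In the alkene `CCC[C:2](C)=[CH2:6]`, C6 is the methylene end, and C2 bears a methyl group and a propyl chain. The carbon end of the nitrone joins the methylene end of the alkene, and the oxygen end joins the carbon with the two alkyl groups. The product `CCC[C@:2]1(C)[O:1][N:4](C)[C@H:9](C)[CH2:6]1` is neutral and has a five-membered ring of O1, N4, C9, C6 and C2, with stereocentres at C2 and C9. At the saddle point the reacting atoms form a ring of five atoms, and the arrangement is endo, with methyl as the reference group on the alkene.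

Barriers are told in electronic energy, at B3LYP-D3(BJ)/def2-SVP; the geometries are those optimised in the gas phase, and a solvent model enters by single-point energies on them; barriers are heights above the separated molecules. This step's barrier stands at 10.2 kcal/mol in the gas phase and at 12.0 kcal/mol in a conductor-like polarizable continuum model of toluene, a shift of +1.8 kcal/mol with the change of medium. With 489 steps of this class counted, a median shift of +1.6 kcal/mol is found, and a span of +0.9 kcal/mol to +2.4 kcal/mol for eight of ten; this step, itself counted, lies within that span. For a further step that belongs to this class, the class's rule gives that step's barrier in the conductor-like model of toluene as the one in the gas phase plus 1.6 kcal/mol, plus or minus 0.8 kcal/mol, the farthest that the span runs from its median; such a margin leaves the continuum model's own error aside. This step's barrier by the rule is 10.2 kcal/mol plus 1.6 kcal/mol, which is 11.8 kcal/mol; in the conductor-like model of toluene the calculation finds 12.0 kcal/mol, and that leaves 0.2 kcal/mol, inside the margin; with nothing added the gap would be 1.8 kcal/mol.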